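Start with what is drawn, and take nothing beyond it on trust: `N#CC[C:4](CC#N)=[O+:3][O-:1].[NH3:6]>>N#CC[C:4](CC#N)([O:3][OH:1])[NH2:6]`. On the left, C4 carries two methylene groups, each of them bearing a cyano group, and a double bond to O3. The two arms are alike as drawn. O3 holds a formal positive charge and is joined to O1, which holds a formal negative charge. The partner is ammonia, with N6 as its nitrogen and H6 as the hydrogen that moves. On the right, C4 holds four single bonds: to the two methylene carbons, to N6 and to O3. O3 is joined to O1, O1 carries the former H6, N6 keeps its two other hydrogens, and both formal charges are gone. The cyano groups and their methylene links stand unchanged on both sides. So C4-N6 forms, O1-H6 forms, N6-H6 breaks and C4-O3 drops to a single bond. As drawn, from left to right, this step is an addition of an N-H bond across a carbonyl oxide.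

The drawing stops there. Energies, distances and timing have to come from the calculation, and each figure comes with its terms. The level is B3LYP-D3(BJ)/def2-SVP in the gas phase, the energies are given in electronic energy and a barrier is counted from the complex of the two partners, unless something else is named. Each bond order, too, needs its definition: the bond orders are of Wiberg's kind, in the IAO basis.

How far apart are C4 and N6, and O1 and H6, on the way up? Once 24% of the stretch of the path in which the bonds change lies behind, the electronic energy at B3LYP-D3(BJ)/def2-SVP in the gas phase has come to 1.7 kcal/mol above the complex of the two partners; C4-N6 measures 2.13 Å (bond order 0.30), O1-H6 measures 2.00 Å (0.07), N6-H6 measures 1.04 Å (0.85). Where, then, does the transition state lie? The transition state is reached at 27% of the stretch of the path in which the bonds change. And how high is it? The calculation gives a 1.8 kcal/mol barrier above the complex of the two partners, in electronic energy at B3LYP-D3(BJ)/def2-SVP in the gas phase. Beside it stands a 2.7 kcal/mol barrier above the complex of the two partners, in electronic energy at ωB97M-V/def2-TZVP//B3LYP-D3(BJ)/def2-SVP in the gas phase. How far have the bonds come at that transition state, judged by their orders? Early or late is judged here by the bond orders: on average the three forming and breaking bonds have come 15% of their way at the transition state (early under 40%, late over 60%), which makes it early; the place on the way, in per cent of the stretch, is a second measure.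

Do the bonds change together or one after the other? Along the path C4-N6 changes before N6-H6. And the two bonds at H6? Along the path O1-H6 and N6-H6 change together. The path runs in two stages through a single transition state, with no minimum between them.

Where on the stretch does C4-N6 reach the midpoint of its change? C4-N6 is half changed at 48% of the stretch of the path in which the bonds change. And N6-H6? N6-H6 is half changed at 72% of that stretch.

How do C4-N6, O1-H6 and N6-H6 stand at the close of that stretch? Once 100% of the stretch of the path in which the bonds change lies behind, the electronic energy at B3LYP-D3(BJ)/def2-SVP in the gas phase has come to 36.0 kcal/mol below the complex of the two partners; C4-N6 measures 1.46 Å (bond order 1.01), O1-H6 measures 0.99 Å (0.76), N6-H6 measures 1.81 Å (0.11). At 100% of that stretch the path is not yet at its end: the energy there lies 3.0 kcal/mol above the minimum at the product end of the path. The calculation arrives at a reaction energy that comes to -39.0 kcal/mol between the minima at the two ends of the path, in electronic energy at B3LYP-D3(BJ)/def2-SVP in the gas phase.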